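Here is the step we take apart today: `C1C[C:7](=[O+:1][O-:3])C1.FC(F)(F)CC[SH:9]>>FC(F)(F)CC[S:9][C:7]1([O:1][OH:3])CCC1`. Two bonds have to be made, C7-S9 and O3-H9, and one has to be broken, S9-H9. As drawn, from left to right, this step is an addition of the S-H bond of a single thiol molecule across a carbonyl oxide, computed in the gas phase.

Now read the left side with me. In `C1C[C:7](=[O+:1][O-:3])C1` you have a ring of four carbons. One of them, C7, carries O1 by a double bond, and O1 carries O3 by a single bond. You can see the formal charges: plus on O1, minus on O3. The partner, `FC(F)(F)CC[SH:9]`, is a chain of two methylene groups with a trifluoromethyl group at one end and S9 at the other, and S9 holds H9.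

Now the right side, `FC(F)(F)CC[S:9][C:7]1([O:1][OH:3])CCC1`. C7 stays in its ring, and outside the ring it now holds S9 and O1. O1 stays bonded to O3, and O3 carries the former H9. You will find no formal charges here. C7-O1 drops to a single bond. So you can read off what each atom has to do: S9 gives up H9 and takes C7, and H9 ends on O3.

Now the energies. Unless something else is named, barriers are counted from the complex of the two partners and given in electronic energy, in the gas phase, at B3LYP-D3(BJ)/def2-SVP. How high is the barrier? The calculation gives a barrier that comes to 1.5 kcal/mol above the complex of the two partners, in electronic energy at B3LYP-D3(BJ)/def2-SVP in the gas phase. Beside it stands a barrier that comes to 3.5 kcal/mol above the complex of the two partners, in electronic energy at ωB97M-V/def2-TZVP//B3LYP-D3(BJ)/def2-SVP in the gas phase. The path has a single stage.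

Next, the bonds themselves. By bond order is meant the Wiberg bond order in the IAO basis, by charge the IAO charge. Where on the path does the transition state lie? The transition state comes at 24% of the stretch of the path in which the bonds change. Keep your eye on S9, H9, O3 and C7: 24% into the stretch of the path in which the bonds change, the electronic energy at B3LYP-D3(BJ)/def2-SVP in the gas phase stands at 1.5 kcal/mol above the complex of the two partners; C7-S9 is 2.68 Å long (bond order 0.22), O3-H9 is 1.58 Å long (0.21), S9-H9 is 1.45 Å long (0.76).

How far have C7-S9, O3-H9 and S9-H9 come at the transition state? Judged by how far the bond changes have come at the transition state, 19% on average (under 40% early, over 60% late), the transition state is early; the per cent of the stretch says where it lies on the way, which is another measure. And do O3-H9 and S9-H9 change together or one after the other? Along the path O3-H9 and S9-H9 change together. How do O3-H9 and S9-H9 stand at the transition state? O3-H9 and S9-H9 are about equally far along at the transition state. Where do O3-H9 and S9-H9 pass the middle of their change? O3-H9 has made half of its change by 35% of the stretch of the path in which the bonds change, and S9-H9 has made half of its change by 35% of that stretch. And C7-S9? C7-S9 has made half of its change by 40% of that stretch.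

Now go on along the path and look at C7-S9 again, with O3-H9 and S9-H9 beside it: 98% into the stretch of the path in which the bonds change, the electronic energy at B3LYP-D3(BJ)/def2-SVP in the gas phase stands at 30.6 kcal/mol below the complex of the two partners; C7-S9 is 1.96 Å long (bond order 0.89), O3-H9 is 0.99 Å long (0.78), S9-H9 is 2.19 Å long (0.10). The path goes on beyond the point at 98% of that stretch: the energy there is still 4.2 kcal/mol above the minimum at the product end of the path. In the calculation, the step has a -34.8 kcal/mol reaction energy between the minima at the two ends of the path, in electronic energy at B3LYP-D3(BJ)/def2-SVP in the gas phase.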